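I read the drawings. The ethyl member pairs `CC[C:6](=[CH2:8])[CH:3]=[O:9]` with `C1C[CH:2]=[CH:4]O1`. The bromo member pairs `Br[C:6](=[CH2:8])[CH:3]=[O:9]` with that same ring. The one difference is the group on C6: an ethyl group or a bromine atom. C6 is bonded to C8 and to C3.

Now the bonds. C8 bonds to C4 and O9 bonds to C2, so two bonds form. C6-C3 rises to a double bond. C8-C6 drops to a single bond. C3-O9 drops to a single bond. C4-C2 drops to a single bond. The reacting atoms make a ring of six atoms at the transition state, and the path is endo. C6 forms no new bond of its own. So the varied group stands on an atom beside C8, and C8 is an atom that does form one. I commit to that reading of the position.

What should the change do? The forecaster reasoned that bromine would pull electron density out of the diene framework. It reasoned that this pull would lower the acceptor orbital and make a better partner for the dihydrofuran. The forecaster judged that the push back from the bromine lone pairs would be weak at this central position. The forecaster expected the ethyl group to donate density and raise that orbital. The forecaster thought the ethyl group might brush against the dihydrofuran ring. The forecaster concluded that the bromo member would have the lower barrier. The forecaster guessed a definite size for the gap as well.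

The level is ωB97M-V/def2-TZVP//B3LYP-D3(BJ)/def2-SVP in the gas phase and the energies are given in electronic energy, unless something else is named; a barrier is counted from the separated molecules. On direction, the blind forecast that the bromo member would have the lower barrier holds: the barrier in electronic energy above the separated molecules at ωB97M-V/def2-TZVP//B3LYP-D3(BJ)/def2-SVP in the gas phase for the ethyl member, 28.9 kcal/mol, is higher than that for the bromo member, 24.9 kcal/mol. Across the pair, the barrier in electronic energy above the separated molecules at ωB97M-V/def2-TZVP//B3LYP-D3(BJ)/def2-SVP in the gas phase of the bromo member lies 4.0 kcal/mol below that of the ethyl member. The blind forecast of 2.5 kcal/mol for the gap by which the bromo member would lie below the other, both barriers taken in electronic energy above the separated molecules at ωB97M-V/def2-TZVP//B3LYP-D3(BJ)/def2-SVP in the gas phase, came out 1.5 kcal/mol too small, which counts as a hit.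

I turn to the transition states, one bond at a time. By bond order is meant the Wiberg bond order in the IAO basis, by charge the IAO charge, at B3LYP-D3(BJ)/def2-SVP. C8 is the reacting atom beside the change. The bond to ask about next is C8-C4, then O9-C2. I take the ethyl member: at the transition state of the ethyl member, C8-C4 is further along than O9-C2. Now the bromo member: at the transition state of the bromo member, C8-C4 is further along than O9-C2. I go through the four atoms of the new bonds: the two members are about the same in the share of its change in bond order that C8-C4 has made, the share of its change in bond order that O9-C2 has made, the charge on C8, the charge on O9, the charge on C4 and the charge on C2, all at the transition state.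

How far along the path do these structures stand? The transition state is early in both members.

Where does the step end? I write down the two ring products, `CCC1=CO[C@@H]2CCO[C@@H]2C1` and `BrC1=CO[C@@H]2CCO[C@@H]2C1`. The reaction energy in electronic energy between the separate, relaxed molecules of the two sides at ωB97M-V/def2-TZVP//B3LYP-D3(BJ)/def2-SVP in the gas phase for the ethyl member, -28.5 kcal/mol, is higher than that for the bromo member, -31.8 kcal/mol.

Last, the barriers again: the barrier in electronic energy above the separated molecules at B3LYP-D3(BJ)/def2-SVP in the gas phase for the ethyl member, 21.2 kcal/mol, is higher than that for the bromo member, 17.0 kcal/mol.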